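At the reactant end of the path, before any bond has started to change, there is one open-chain molecule, drawn on the left of this scheme, and on the right stands the molecule it becomes: `COC(=O)O[C:8]#[C:4][CH2:7][O:2][CH:9]=[CH2:1]>>COC(=O)O[C:8]([CH2:1][CH:9]=[O:2])=[C:4]=[CH2:7]`. As drawn, from left to right, this step is a propargyl Claisen-type [3,3]-sigmatropic rearrangement to an allene.

The reactant is an ether. Its oxygen, O2, joins a vinyl group on one side to a propargylic methylene on the other. The vinyl group consists of C9, which bears one hydrogen and is bonded to O2, and C1, a terminal methylene with two hydrogens. The methylene C7 has two hydrogens and links O2 to the alkyne. The alkyne is made up of C4 and C8. C4 bears no hydrogen and is bonded to C7 and C8 alone. C8, the other end of the triple bond, bears the oxygen of a methyl carbonate group, so an oxygen substituent sits directly on an alkyne carbon. The carbonyl carbon and the methoxy group of that carbonate stand outside the reacting atoms.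

Between the two ends, one bond forms and one breaks. C1-C8 forms: the terminal methylene of the vinyl group attaches to the alkyne carbon that bears the carbonate. O2-C7 breaks: the ether oxygen parts from the propargylic methylene. Four further bonds change their drawn order. C9-O2 rises to a double bond and C1-C9 drops to a single bond, so the vinyl ether unit ends as an aldehyde. C7-C4 rises to a double bond. C4-C8 is a triple bond in the reactant and a double bond in the product.

The product is again one open-chain molecule. C8 keeps the carbonate oxygen and now also bears C1. C1 is still a methylene and links C8 to C9, the aldehyde carbon, which keeps its one hydrogen. C4 is the central carbon of the allene, and C7 is its terminal methylene. At the saddle point the reacting atoms C1, C9, O2, C7, C4 and C8 form a ring of six atoms, in which C1-C8 forms and O2-C7 breaks.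

How far a bond has come means the share that it has made of its change in Wiberg bond order between the path's two ends; energies are electronic, at B3LYP-D3(BJ)/def2-SVP, in the gas phase, counted from the minimum at the reactant end of the path. The step has a barrier of 23.9 kcal/mol and a reaction energy of -28.8 kcal/mol. The saddle point in numbers: C1-C8 2.00 Å (bond order 0.43) and O2-C7 1.55 Å (bond order 0.76). There the two forming and breaking bonds have come 31% of their way on the mean; in its class, 120 steps computed alike, the median is 38% and eight of ten lie between 32% and 41%: this step lies at the lower edge of that span. Of these steps the half with a reaction energy of -24.9 kcal/mol or under has its saddle points at a median of 37%, the other half at 40%: in this class the bonds have come less far at the saddle points of the more downhill steps; this step is of the more downhill half. The 87 classes computed alike, cut in three by their median reaction energies: in the most downhill third (-107.9 kcal/mol to -31.5 kcal/mol) the classes' saddle points lie at a median of 27%, in the middle third at 39%, in the third at the uphill end (-9.5 kcal/mol to +39.7 kcal/mol) at 51%; this step's class, at -24.9 kcal/mol, is of the middle third; for related steps textbooks know this direction, the more downhill the earlier the saddle point, as the Hammond postulate.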